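`Clc1ccc(/[CH:1]=[S+:5]/[O-:8])cc1.Cl[C:2]#[CH:3]>>Clc1ccc([C@H:1]2[S:5][O:8][C:2](Cl)=[CH:3]2)cc1`

`Clc1ccc(/[CH:1]=[S+:5]/[O-:8])cc1.C[C:2]#[CH:3]>>C[C:2]1=[CH:3][C@H:1](c2ccc(Cl)cc2)[S:5][O:8]1`

The two reactions drawn here belong to one class: read from left to right, each is a 1,3-dipolar cycloaddition of a sulfine (a thiocarbonyl oxide) to an alkyne.

A single group separates the chloro member from the methyl member: the alkyne carbon C2 carries a chlorine atom in the chloro member and a methyl group in the methyl member. The sulfine is the same molecule in both, a three-atom chain of C1, S5 and O8 in which C1 is doubly bonded to S5, S5 carries a formal positive charge and O8 a formal negative charge. C1 also bears one hydrogen and a para-chlorophenyl ring; the chlorine on that ring is common to both members. The alkyne partner is terminal: C3 bears a hydrogen and is triply bonded to C2. In each reaction two bonds form, C1-C3 and O8-C2, and no bond breaks in the drawing. C1-S5 drops to a single bond, and C3-C2 is a double bond in the product. The varied group sits directly on C2, an atom that gains a bond. Each product is a neutral five-membered ring of C1, S5, O8, C2 and C3, with sulfur bonded to oxygen and with C1 a stereocentre bearing the aryl ring.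

Either member's barrier starts from the separated molecules; no lower barrier is named where the two lie within 1.0 kcal/mol; both kinds of energy are asked on one set of geometries, optimised at B3LYP-D3(BJ)/def2-SVP, with the harmonic frequencies from there; all barriers here come from one level, B3LYP-D3(BJ)/def2-SVP, in the gas phase; to get the zero-point-corrected energy, the harmonic vibrations' zero-point energy is added to the electronic energy.

The chloro member's barrier stands at 11.0 kcal/mol and the methyl member's at 9.6 kcal/mol in electronic energy, a gap of 1.4 kcal/mol with the methyl member as the lower.

In the zero-point-corrected energy one finds a barrier of 11.7 kcal/mol for the chloro member and of 10.7 kcal/mol for the methyl member; the gap, 1.0 kcal/mol, is too close to call.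

With the change of the kind of energy the chloro member's barrier moves by +0.7 kcal/mol and the methyl member's by +1.1 kcal/mol; taken as the methyl member's barrier less the chloro member's, the gap is -1.4 kcal/mol in electronic energy and -1.0 kcal/mol in the zero-point-corrected energy, a move of 0.4 kcal/mol.

Across 562 counted pairs of 457 reactions in this class, the same change of the kind of energy moves a barrier by 1.0 kcal/mol in the median and a pair's gap by 0.1 kcal/mol, sizes without sign; eight of ten gaps move by 0.3 kcal/mol or less; counted over the 276 pairs whose gap is called in electronic energy: the same order in the zero-point-corrected energy in 256, the other order in none, too close to call in 20; the count holds this pair too.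

For a further pair of this class, carry the gap over from electronic energy to the zero-point-corrected energy unchanged and allow 0.3 kcal/mol, which covers eight cases of ten; against a gap's 0.1 kcal/mol, a barrier's own median move is 1.0 kcal/mol: twice as much or more; how true the harmonic treatment is lies outside these numbers.

This pair's gap moves by 0.4 kcal/mol, beyond the 0.3 kcal/mol that eight of ten keep; the methyl member has the lower barrier in electronic energy; in the zero-point-corrected energy the two are too close to call.

How often such an estimate holds was counted on some computed cases of the class; for further cases it may hold less often.

Oxidised sulfur needs a larger basis than def2-SVP. Outside that comparison, on the same geometries, the more reliable ωB97M-V/def2-TZVP gives electronic barriers of 19.4 kcal/mol for the chloro member and 18.3 kcal/mol for the methyl member.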